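`CC[C@:3]1(C2CCCC2)[CH2:4][C:1](=O)[O:5]1`

C3 carries an ethyl group and a cyclopentyl group, C4 next to it is a methylene, and C1 next to that is the carbonyl carbon of the ring, in the reaction `CC[C@:3]1(C2CCCC2)[CH2:4][C:1](=O)[O:5]1>>CC[C:3](C1CCCC1)=[O:5].O=[C:1]=[CH2:4]`. As drawn, from left to right, this step is a [2+2] cycloreversion of a beta-lactone to a ketene and a carbonyl compound. The molecule on the left holds a four-membered ring of three carbons and one oxygen. O5 is the ring oxygen, bonded to C3 on one side and to C1 on the other. C3 is drawn as a stereocentre with one definite configuration. On the right stand two separate molecules. One is `CC[C:3](=[O:5])C1CCCC1`, ethyl cyclopentyl ketone, whose carbonyl group is made of C3 and O5. The other is `[CH2:4]=[C:1]=O`, ketene itself, with C1 as the carbon that bears oxygen and C4 as its methylene end. Two bonds break: C3-C4 and C1-O5. No new link appears between atoms that were apart on the left. C3-O5 rises to a double bond, and C4-C1 rises to a double bond. In the ketone C3 has three neighbours, and the stereocentre is gone. The comparison is of electronic energies in the gas phase; both levels are run on one set of geometries, from B3LYP-D3(BJ)/def2-SVP; by reaction energy is meant the difference between the separate, relaxed molecules of the two sides. For this step the calculation gives a reaction energy of 21.1 kcal/mol at B3LYP/def2-SVP and of 27.4 kcal/mol at B3LYP-D3(BJ)/def2-SVP: a shift of +6.3 kcal/mol. Over 167 counted steps of this class, the median shift is +5.4 kcal/mol and eight of ten fall between +3.8 kcal/mol and +6.6 kcal/mol; this step, one of those counted, lies inside that span. Given a further step of the class, the class's rule gives that step's reaction energy at B3LYP-D3(BJ)/def2-SVP as the one at B3LYP/def2-SVP plus 5.4 kcal/mol, allowing 1.6 kcal/mol (how far that span reaches from its median); it is the shift's spread that the margin measures: how near either level comes to the true value is another matter. Worked on this step, 21.1 kcal/mol plus 5.4 kcal/mol makes 26.5 kcal/mol, where B3LYP-D3(BJ)/def2-SVP gives 27.4 kcal/mol; the two values lie 0.9 kcal/mol apart, inside the margin.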